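I start with the drawing: `C1S[C@H](CC1)[C@@H](Nc1c(Nc2cccc([c:5]2[O-:8])S(N2CCN(CC2)C)(=O)=O)c(c1=O)=O)c1ccc(o1)C.[CH3:1][Br:3]>>CN1CCN(S(c2cccc(Nc3c(N[C@@H](c4oc(C)cc4)[C@@H]4SCCC4)c(c3=O)=O)[c:5]2[O:8][CH3:1])(=O)=O)CC1.[Br-:3]`. O8 carries the negative charge and sits on the ring carbon C5. One ring neighbour of C5 bears the sulfonyl group, and the other bears the amino nitrogen. On the other partner, C1 carries three hydrogens and Br3. On the product side, O8-C1 is a new bond and C1-Br3 is lost, with Br3 standing alone as bromide.

The drawing shows a displacement of halide from an alkyl halide by an aryloxide.

What is open? How high is the saddle point of this step? One saddle point: how many numbers does it carry? Which kind of energy does each number belong to, and where does each count begin?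

I need a convention here: gas-phase electronic energy is meant, counted from the separate molecules, unless noted. The origin of the energies and geometries is OrbMol v2, which is a neural network potential. On that footing, this step has an 11.2 kcal/mol barrier above the separated molecules, in electronic energy. The path started from one starting conformer.

Now I change the kind of energy and go to free energy. The treatment of low modes after Grimme gives each vibration an entropy between that of a harmonic oscillator and that of a free rotor, the softer the vibration the closer to the rotor, while zero-point energy and enthalpy stay harmonic. With that treatment, the same saddle point stands at a 24.5 kcal/mol barrier above the separate molecules, in free energy (1 atm, 298 K, low modes after Grimme). On the scale of free energy, the barrier from the separated molecules stands 13.3 kcal/mol higher than in electronic energy.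

Next I move the zero. Two partners give me two places to count from: the molecules apart, or the minimum that they form as a pair. I take the pair. Now this step has a 21.5 kcal/mol barrier above the partners' complex, in electronic energy. From the two partners' complex the electronic barrier is 10.3 kcal/mol higher than from the separate molecules. I turn to free energy once more and write down a 23.5 kcal/mol barrier above the complex of the two partners, in free energy. The potential imitates ωB97M-V with def2-TZVPD.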